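`C[N+:1](=[CH2:7])[N-:9]C(=O)c1ccccc1.C[C:3]#[CH:2]>>C[N:1]1[CH2:7][C:3](C)=[CH:2][N:9]1C(=O)c1ccccc1`

`C[N+:1](=[CH2:7])[N-:9]C(=O)c1ccccc1.FC(F)(F)[C:3]#[CH:2]>>C[N:1]1[CH2:7][C:3](C(F)(F)F)=[CH:2][N:9]1C(=O)c1ccccc1`

The two reactions shown share their class: either one, taken from left to right as drawn, is a 1,3-dipolar cycloaddition of an azomethine imine to an alkyne.

Both the methyl member and the trifluoromethyl member start from one and the same azomethine imine: C7 is a methylene carbon doubly bonded to N1, N1 carries a methyl group and a positive formal charge, and N9, joined to N1, carries a benzoyl group and a negative formal charge. The other molecule on the left-hand side of each member is a terminal alkyne, with hydrogen on C2. The right-hand side of each is a single neutral molecule. It contains a five-membered ring with two adjacent nitrogen atoms and one carbon-carbon double bond. The ring runs from N1 through C7, C3, C2 and N9 back to N1. Two bonds form, the same two in both members: C7-C3 joins the methylene carbon to the internal alkyne carbon, and N9-C2 joins the benzoyl-bearing nitrogen to the terminal alkyne carbon. No bond is lost entirely. C7-N1 drops to a single bond, and C3-C2, triple on the left, is double on the right. The formal charges on N1 and N9 are gone. The one changed group stands on C3: a methyl group in the methyl member, a trifluoromethyl group in the trifluoromethyl member. On the right-hand side it is still on C3, now a ring carbon bonded to C7 and doubly bonded to C2. On both sides, then, the changed group sits directly on an atom whose bonds change.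

Both reaction energies are defined alike: the difference between the separate, relaxed molecules of the two sides, with the left-hand side subtracted; neither the kind of energy nor the level changes: each number is an electronic reaction energy at B3LYP-D3(BJ)/def2-SVP; structures are not part of the comparison: reactants and products are the gas-phase ones in both media; lower means more negative or less positive, and a lower member is named only where the two differ by more than 1.0 kcal/mol.

In the gas phase the reaction energy of the methyl member is -60.2 kcal/mol and that of the trifluoromethyl member -67.3 kcal/mol; the difference comes to 7.1 kcal/mol, and the lower value belongs to the trifluoromethyl member.

The methyl member's reaction energy in a conductor-like polarizable continuum model of toluene amounts to -57.5 kcal/mol, the trifluoromethyl member's to -65.8 kcal/mol; the trifluoromethyl member's reaction energy is the lower of the two, by 8.3 kcal/mol.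

The trifluoromethyl member's reaction energy less the methyl member's equals the energy of an exchange on paper, in which the trifluoromethyl member's reaction runs forwards and the methyl member's backwards.

The methyl member's reaction energy shifts by +2.7 kcal/mol between the gas phase and the conductor-like model of toluene; the trifluoromethyl member's shifts by +1.5 kcal/mol; the difference between the two changes by 1.2 kcal/mol, from -7.1 kcal/mol to -8.3 kcal/mol.

For 79 pairs from 92 reactions of the class, this change of medium shifts a reaction energy by 2.9 kcal/mol and the difference within a pair by 0.4 kcal/mol, median sizes; in eight pairs out of ten the difference changes by at most 1.0 kcal/mol; 55 pairs can be ranked in the gas phase, and in the conductor-like model of toluene the ranking is unchanged in 54, reversed in none and lost, as too close, in 1; this pair is part of that count.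

For one more pair from the class, take the difference in the conductor-like model of toluene to be its value in the gas phase: within 1.0 kcal/mol of that value eight times out of ten; the ranking is kept in 54 of 55 ranked pairs; the 0.4 kcal/mol of a difference compares with 2.9 kcal/mol for a reaction energy on its own: at least double; agreement between the two settings is counted; the accuracy of the continuum model is a separate matter.

This pair: a change of 1.2 kcal/mol in the difference, outside the 1.0 kcal/mol that covers eight pairs in ten; in the gas phase as in the conductor-like model of toluene, the lower reaction energy belongs to the trifluoromethyl member.

How often such an estimate holds was counted on some computed cases of the class; for further cases it may hold less often.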